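On seeing the structures, the forecaster pictured one rearrangement inside a single molecule with two events in it. The forecaster reasoned that the formate group would leave one carbon while its carbonyl oxygen attacked the neighbouring nitrile carbon. It reasoned that the hydroxyl hydrogen would be handed to the nitrile nitrogen in the same step. The forecaster judged the nitrile carbon to be a weak electrophile and the nitrogen a weak base, so that both new bonds would have to develop before anything came back in return. The two bonds to be given up were thought to be costly ones, and the forecaster expected a further cost from closing two small rings in an open frame. From this a high barrier was expected, above that of a simple proton shift. The forecaster assumed that the new carbon-oxygen bond would be partly made at the transition state. It reasoned that the nitrogen would become basic only as the triple bond rehybridised, so the new bond to hydrogen should still be long there. As a whole, the transition state was expected to be central.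

The structures themselves read as follows. The reactant is `[OH:2][C@@H:8]([O:4][CH:3]=[O:5])[C:1]#[N:9]` and the product is `[H]/[N:9]=[C:1](\[O:5][CH:3]=[O:4])[CH:8]=[O:2]`. In the reactant C8 carries the hydroxyl group, the formate group through O4, and the cyano group. Two bonds break, O2-H2 and O4-C8. Two bonds form, N9-H2 and C1-O5. In the product the formate group is attached through O5, C8 belongs to an aldehyde group, and N9 bears the hydrogen. The reacting atoms form a ring of eight atoms at the transition state.

The geometry comes next. For the two breaking bonds the calculation gives O2-H2 at 0.98 Å in the reactant as the data set optimised it and O4-C8 at 1.47 Å. At the saddle point the calculation gives 1.05 Å for O2-H2 and 2.30 Å for O4-C8 and 1.93 Å for N9-H2 and 1.56 Å for C1-O5 at the transition state. For the two new bonds the calculation gives N9-H2 at 1.03 Å in the product as the data set optimised it and C1-O5 at 1.40 Å. The saddle point has a single imaginary frequency of 248i cm-1.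

Lengths alone do not say what share of its change each bond has made, and for that a definition is needed: by bond order is meant the Wiberg bond order in the IAO basis, by charge the IAO charge, at B3LYP-D3(BJ)/def2-SVP on the data set's geometries. On the formate shift: O4-C8 has made 81% of its change in bond order at the transition state, and C1-O5 has made 71% of its change in bond order. On the hydrogen transfer: O2-H2 has made 16% of its change in bond order, and N9-H2 has made 15% of its change in bond order. Set against each other, at the transition state, C1-O5 is further along than N9-H2, and at the transition state, O2-H2 is less advanced than O4-C8. For the set of four, the four forming and breaking bonds have made 46% of their change in bond order on average at the transition state. The charges describe the nitrogen: the calculation gives a charge of -0.18 e on N9 in the reactant as the data set optimised it, and beside it a charge of -0.41 e on N9 at the transition state.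

The remaining question is how high the saddle point stands. On the convention: barriers are counted from the reactant as the data set optimised it; unless something else is named they are given in enthalpy, in the gas phase, at B97-D3/def2-mSVP. The data set of Grambow, Pattanaik and Green gives the geometries and the energies at B97-D3/def2-mSVP; ours, on these geometries, are the bond orders, the charges and any energy named at B3LYP-D3(BJ)/def2-SVP; for the saddle point the set checked that the motion of the imaginary mode fits the bonds that change, and it reports no path followed down from it. The data set lists this step in the opposite direction: the side told here as the reactant is the one that it lists as the product, and the barrier told here is counted from the data set's own energies of the saddle point and of that side. The calculation gives a barrier in enthalpy at B97-D3/def2-mSVP in the gas phase (above the reactant as the data set optimised it) that comes to 43.7 kcal/mol. For the balance of the two sides the calculation gives a -1.3 kcal/mol reaction energy in enthalpy at B97-D3/def2-mSVP in the gas phase (between the two sides as the data set optimised them). For the back reaction the calculation gives a 45.0 kcal/mol reverse barrier in enthalpy at B97-D3/def2-mSVP in the gas phase (above the product as the data set optimised it).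

The verdicts can now be read item by item. On the barrier: the blind forecast of 42.0 kcal/mol for the barrier in enthalpy at B97-D3/def2-mSVP in the gas phase (above the reactant as the data set optimised it) lies 1.7 kcal/mol under the calculated value and counts as a hit. On the look of the transition state: the blind forecast that the transition state would be central holds: the transition state is central. On the new bond to hydrogen: the blind forecast of 1.35 Å for N9-H2 at the transition state is 0.58 Å shorter than the calculated value. On the new carbon-oxygen bond: the forecast of 1.95 Å for C1-O5 is 0.39 Å longer than the calculated value.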